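The forecaster's first thought on seeing the structures was to ask what the arrow takes away from the left-hand side. The step as drawn is `CC[C:11]1=[C:8](C(=O)OC)[C@:4]2(C)[N:2]=[N:7][C@H:3]1[N:5]=[N:1]2>>CC[c:11]1[cH:3][n:7][n:2][c:4](C)[c:8]1C(=O)OC.[N:5]#[N:1]`. The step drawn here, read from left to right, is a retro-Diels-Alder loss of dinitrogen from the bicyclic adduct of an azine and an alkyne.

Reading the left side atom by atom is the way in. C4 and C3 are the two bridgehead carbons, and three bridges of two atoms each join them. C4 carries a methyl group and is bonded to C8, which carries the ester group. C3 carries a hydrogen and is bonded to C11, which carries the ethyl group. C8 and C11 share a double bond and make up the first bridge. The second bridge runs from C4 through N2 and N7 to C3, with a double bond between its two nitrogens. The third bridge runs from C4 through N1 and N5 to C3, again with a double bond between its nitrogens. On the right stand a six-membered ring with two neighbouring nitrogens and a molecule of dinitrogen. Two bonds break, C4-N1 and N5-C3. The pair N1 and N5 leaves as dinitrogen, and the other six atoms of the cage stay behind as the ring.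

The forecaster reasoned that the driving force was enormous. It reasoned that the product would pair an aromatic ring with the most stable of diatomic molecules. The forecaster expected a low barrier for so easy a fragmentation. The forecaster judged C4-N1 and N5-C3 to be much alike in kind. The forecaster expected C4-N1 to run slightly longer than N5-C3, because it thought the quaternary centre at C4 would let go a bit sooner and the ester side would gain conjugation sooner. The forecaster pictured an early transition state, in which the leaving nitrogen would still be noticeably attached. It guessed one shared distance for both breaking bonds, with C4-N1 a little the longer.

Now to the computed structures, beginning with the two bonds that break. The path opens with C4-N1 at 1.53 Å at the reactant end of the path, and the optimised saddle point has C4-N1 at 1.71 Å at the transition state. The forecast of 2.15 Å for C4-N1 turned out 0.44 Å too long. The other breaking bond starts with N5-C3 at 1.52 Å at the reactant end of the path and reaches N5-C3 at 1.68 Å at the transition state. The forecast of 2.10 Å for N5-C3 turned out 0.42 Å too long. C4-N1 at the transition state, 1.71 Å, and N5-C3, 1.68 Å, are about the same.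

Distances tell only part of the story, and bond orders come next. Bond orders are Wiberg bond orders in the IAO basis and charges are IAO charges, at B3LYP-D3(BJ)/def2-SVP. The bridge is still held on by C4-N1 with a bond order of 0.68 at the transition state and N5-C3 with a bond order of 0.71. The departing pair shows N1-N5 with a bond order of 2.21. Around the ring that stays, the calculation has C4-N2 with a bond order of 1.03, C4-C8 with a bond order of 1.06 and N7-N2 with a bond order of 1.82. The two remaining ring bonds on the list are C3-N7 with a bond order of 1.04 and C3-C11 with a bond order of 1.08.

A look at the charges on the atoms of one breaking bond comes next. For C4 the path has a charge of 0.14 e on C4 at the reactant end of the path and then a charge of 0.15 e on C4 at the transition state. For N1 it has a charge of -0.08 e on N1 at the reactant end of the path and then a charge of -0.05 e on N1 at the transition state.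

What does the path look like as a whole? The path has a single stage. Along the path C4-N1 and N5-C3 change together. The saddle point has a synchronicity of 0.97 at the transition state.

How far have the breaking bonds come by then? C4-N1 stands at 24% of its change in bond order at the transition state, and N5-C3 stands at 23% of its change in bond order. The blind forecast that the transition state would be early holds: this is an early transition state.

That leaves the energy of the step. The setting, unless another is named: electronic energy, ωB97M-V/def2-TZVP//B3LYP-D3(BJ)/def2-SVP, the gas phase, with a barrier measured from the reactant at its lowest located minimum. The overall balance of the step comes out as a reaction energy of -59.2 kcal/mol at ωB97M-V/def2-TZVP//B3LYP-D3(BJ)/def2-SVP in the gas phase, in electronic energy, between the separate, relaxed molecules of the two sides. The climb to the saddle point comes to a barrier of 2.1 kcal/mol at ωB97M-V/def2-TZVP//B3LYP-D3(BJ)/def2-SVP in the gas phase, in electronic energy, above the reactant at its lowest located minimum. The blind forecast of 17.0 kcal/mol for the barrier in electronic energy above the reactant at its lowest located minimum at ωB97M-V/def2-TZVP//B3LYP-D3(BJ)/def2-SVP in the gas phase turned out 14.9 kcal/mol too high.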